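In `N[C:6](O)=[O:2]`, C6 carries an amino group and a hydroxyl group and is double-bonded to O2, so this carbon has three heteroatoms on it. In `C[CH:4]=[CH2:1]`, C4 carries a methyl group and a hydrogen, while its double-bond partner C1 is a methylene end with no substituent. The step as drawn is `N[C:6](O)=[O:2].C[CH:4]=[CH2:1]>>C[C@@H:4]1[C@@:6](N)(O)[O:2][CH2:1]1`. C4-C6 forms and C1-O2 forms; C4-C1 drops to a single bond and C6-O2 drops to a single bond. The product therefore contains a ring of four atoms, running C4, C6, O2, C1. In that ring C6 holds the amino group and the hydroxyl group, and the methyl group stays on C4. At the saddle point the reacting atoms form a ring of four atoms. That saddle point and the minima on both sides were optimised at B3LYP-D3(BJ)/def2-SVP in the gas phase, and every other level here is a single point on those geometries. How high is this saddle point above the separated molecules? And what number does each further level give for the step? What follows is electronic energy at B3LYP-D3(BJ)/def2-SVP in the gas phase wherever nothing else is named, with each barrier counted from the separated molecules. For this step the calculation gives a 63.7 kcal/mol barrier in electronic energy above the separated molecules at B3LYP-D3(BJ)/def2-SVP in the gas phase. The next level in the series keeps the basis set of the geometry's own level. Evaluated as a single point, the step comes out with a 69.1 kcal/mol barrier in electronic energy above the separated molecules at B3LYP/def2-SVP//B3LYP-D3(BJ)/def2-SVP in the gas phase. Set against B3LYP-D3(BJ)/def2-SVP, B3LYP/def2-SVP//B3LYP-D3(BJ)/def2-SVP raises the barrier, counted from the separated molecules, by 5.4 kcal/mol, both in electronic energy in the gas phase. Another basis set enters with the next level, again as a single point. Here the step has a 67.6 kcal/mol barrier in electronic energy above the separated molecules at M06-2X/def2-TZVP//B3LYP-D3(BJ)/def2-SVP in the gas phase. Set against B3LYP-D3(BJ)/def2-SVP, M06-2X/def2-TZVP//B3LYP-D3(BJ)/def2-SVP raises the barrier, counted from the separated molecules, by 3.9 kcal/mol, both in electronic energy in the gas phase. The last level in the series keeps that basis set and changes the name of the method. With it, the computed step has a 66.5 kcal/mol barrier in electronic energy above the separated molecules at ωB97M-V/def2-TZVP//B3LYP-D3(BJ)/def2-SVP in the gas phase. Set against B3LYP-D3(BJ)/def2-SVP, ωB97M-V/def2-TZVP//B3LYP-D3(BJ)/def2-SVP raises the barrier, counted from the separated molecules, by 2.8 kcal/mol, both in electronic energy in the gas phase.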